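A: How high is the barrier in this step?

B: Let us read the drawing before we reach that figure. `O=S(=O)([C@@H]1CCCC[C:6]1=[O:8])[NH:5]c1ccc(Cl)cc1.[IrH+:4]<-1<-2<-3<-4<-5(<-[c]6(C)[c-]5(C)[c]2(C)[c]3(C)[c]46C)[N:9](CC[NH2:7]1)S(c1ccc(cc1)C)(=O)=[O:2]>>O=S(=O)([C@@H]1CCCC[C@H:6]1[OH:8])[NH:5]c1ccc(Cl)cc1.[Ir+:4]<-1<-2<-3<-45([NH:7]CC[N:9]5S(=[O:2])(=O)c5ccc(cc5)C)<-[c-]5([c]4(C)[c]1(C)[c]3([c]25C)C)C`

A: What kind of step are we looking at, and which atoms travel?

B: As drawn, the step is a transfer of two hydrogens, one from iridium and one from nitrogen, to a carbonyl group. As drawn, C6-H4 and O8-H7 form while Ir4-H4 and N7-H7 break. OrbMol v2 (a neural network potential) provided both geometries and energies.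

A: Take me round the metal. What does Ir4 carry?

B: The ligands of Ir4 at the start include pentamethylcyclopentadienyl and a tosylated ethylenediamine. Arrows in the drawing mark ligand atoms that lend electrons to the metal, and arrows from neighbouring carbons stand for one side-on hold. In the diamine, an ethane bridge joins N7 to N9, and N9 also bears a sulfonyl group with a tolyl ring. O2 belongs to that sulfonyl group.

A: And the partner that takes up the hydrogens?

B: It is a cyclohexanone with C6 as its carbonyl carbon and O8 as its oxygen. The ring carbon next to C6 bears a sulfonamide, whose nitrogen holds H5 and a chlorophenyl ring. At the end, C6 is a ring carbon carrying the former H4 and the hydroxyl oxygen O8, with its configuration drawn.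

A: Is the system charged, and do the partners stand apart?

B: The whole is neutral, as the charges drawn on the metal and on its ring cancel. At the start and at the end the two molecules form a single complex.

A: The drawing leaves the timing open. Where is H4 when the system crosses the barrier?

B: The hydride still bridges metal and carbon at the transition state, nearer to carbon, while the proton is on the move. In the starting form Ir4-H4 is 1.59 Å, at the top of the barrier 1.94 Å. C6-H4 passes from 1.23 Å at the top of the barrier to 1.10 Å in the final form. At the top of the barrier the angle Ir4-H4-C6 comes to 141°.

A: And how far has H7 travelled?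

B: N7-H7 goes from 1.02 Å in the starting form to 1.13 Å at the top of the barrier. The angle N7-H7-O8 is 163° at the top of the barrier. In the final form O8-H7 comes to 0.98 Å. The saddle-point length of O8-H7 is left out, as the method fixes it less well.

A: What happens along O8-C6, and around the metal?

B: At the top of the barrier O8-C6 reads 1.33 Å; it is 1.21 Å in the starting form and 1.42 Å in the final form. Ir4-N7 passes from 2.15 Å in the starting form to 2.10 Å at the top of the barrier and to 1.99 Å in the final form. Ir4-N9 is 2.11 Å in the starting form, 2.08 Å at the top of the barrier and 2.02 Å in the final form.

A: Does the hydrogen H5 on the sulfonamide nitrogen reach the sulfonyl oxygen O2 on the other partner?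

B: At the top of the barrier the contact H5···O2 stands at 2.0 Å; it is 2.1 Å in the starting form and 2.2 Å in the final form.

A: Back to my opening question, then. What about the energies?

B: OrbMol v2 aims to copy ωB97M-V/def2-TZVPD, and a small network trained at this level on like steps corrected the electronic energies. The electronic energies include no zero-point energy, and a hydrogen moves in this step. Barriers count from the starting minimum, in gas-phase electronic energy. This step carries a 15.0 kcal/mol barrier. Just one starting arrangement and conformer of the partners was followed.

A: And where does the step end up?

B: The second minimum sits 1.5 kcal/mol above the first, leaving a return barrier of 13.5 kcal/mol.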